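`c1ccc([N+:5](=[CH2:9])[O-:4])cc1.O=C[CH:6]=[CH2:3]>>O=C[C@@H:6]1[O:4][N:5](c2ccccc2)[CH2:9][CH2:3]1`

`c1ccc([N+:5](=[CH2:9])[O-:4])cc1.FC(F)(F)[CH:6]=[CH2:3]>>FC(F)(F)[C@@H:6]1[O:4][N:5](c2ccccc2)[CH2:9][CH2:3]1`

One class holds both reactions shown: taken from left to right as drawn, either one is a 1,3-dipolar cycloaddition of a nitrone to an alkene.

One group is swapped between the two drawings: the substituent on C6 is formyl in the formyl member and trifluoromethyl in the trifluoromethyl member. Left-hand side, in each member: two separate molecules. One is the nitrone, with C9 double-bonded to N5, and with O4 and a phenyl ring on N5; N5 carries the formal plus charge, O4 the formal minus charge. The other is the alkene, with C3 double-bonded to C6; C3 is a methylene end, and C6 holds the varied group. Right-hand side, in each member: one molecule, a five-membered ring running O4, N5, C9, C3, C6 and back to O4, with no formal charges. Two bonds form, C9-C3 and O4-C6, and these are the bonds that the right-hand side has and the left-hand side has not. C9-N5 drops to a single bond. C3-C6 drops to a single bond. No connection between labelled atoms is gone altogether. Now the varied group. On the left-hand side it sits directly on C6, an alkene carbon. On the right-hand side it sits directly on C6 again, here a ring carbon bonded to O4 and C3. So in both members it stands on an atom whose bonds change, one of the two atoms of the alkene that take a new bond.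

A difference of 1.0 kcal/mol or less is too close to call; above that, the lower reaction energy is the more negative or less positive one; the four numbers rest on the structures optimised at B3LYP-D3(BJ)/def2-SVP; either member's reaction energy is a difference between the separate, relaxed molecules of the two sides: right-hand side less left-hand side; gas phase and electronic energy are common to the four reaction energies.

The formyl member's reaction energy at B3LYP-D3(BJ)/def2-SVP amounts to -34.4 kcal/mol, the trifluoromethyl member's to -38.6 kcal/mol, so that the trifluoromethyl member lies 4.2 kcal/mol lower.

The formyl member has a reaction energy of -37.3 kcal/mol at ωB97M-V/def2-TZVP, the trifluoromethyl member one of -40.8 kcal/mol; the trifluoromethyl member's reaction energy is the lower of the two, by 3.5 kcal/mol.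

The trifluoromethyl member's reaction energy less the formyl member's equals the energy of an exchange on paper, in which the trifluoromethyl member's reaction runs forwards and the formyl member's backwards.

The shifts from B3LYP-D3(BJ)/def2-SVP to ωB97M-V/def2-TZVP are -2.9 kcal/mol (the formyl member) and -2.2 kcal/mol (the trifluoromethyl member); that takes the difference from -4.2 kcal/mol to -3.5 kcal/mol: a change of 0.7 kcal/mol.

For 278 pairs from 342 reactions of the class, one reaction energy shifts by 3.6 kcal/mol and a pair's difference by 0.8 kcal/mol (median sizes); in eight pairs out of ten the difference changes by 1.7 kcal/mol at most; ranking is possible at B3LYP-D3(BJ)/def2-SVP for 191 pairs: at ωB97M-V/def2-TZVP the ranking comes out the same in 161, opposite in 1, too close to call in 29; that count includes this pair.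

For one more pair from the class, the difference at ωB97M-V/def2-TZVP can be put equal to the one at B3LYP-D3(BJ)/def2-SVP, a rule that is off by 1.7 kcal/mol or less eight times out of ten; in 161 of the 191 ranked pairs the lower member stays the same; for a single reaction energy the median shift is 3.6 kcal/mol, two times the difference's 0.8 kcal/mol or more; whether either level is right in itself, these counts do not say.

For this pair the rule is off by 0.7 kcal/mol, a miss within the 1.7 kcal/mol that covers eight pairs in ten; at B3LYP-D3(BJ)/def2-SVP as at ωB97M-V/def2-TZVP, the lower reaction energy belongs to the trifluoromethyl member.

How often such an estimate holds was counted on some computed cases of the class; for further cases it may hold less often.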